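The question: how high is the barrier of this step, and what does the word barrier mean for it?

In `Fc1c(F)c(F)c([N:5]=[N+:3]=[N-:9])c(F)c1F.c1cc([C:6]#[CH:8])co1>>Fc1c(F)c(F)c(-[n:5]2[n:3][n:9][cH:8][c:6]2-c2ccoc2)c(F)c1F`, the azide nitrogen N5 carries the pentafluorophenyl ring and is joined to N3, which is joined to the end nitrogen N9. On the alkyne, C6 carries the furan ring, and C8 is the terminal carbon with its hydrogen. As drawn, from left to right, this step is a 1,3-dipolar cycloaddition of an azide to an alkyne. N5-C6 and N9-C8 are the new bonds. The product holds a five-membered ring of three nitrogens and two carbons. In that ring the pentafluorophenyl group stands on N5 and the furan ring on the neighbouring C6.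

From these structures one would expect two opposed influences on the barrier. The forecaster reasoned that the pentafluorophenyl ring should lower the frontier orbital energies of the azide, and that this should bring the barrier down. The forecaster argued that the two flat rings would be forced toward each other in the transition structure, and that this should push the barrier up. The forecaster reasoned that closing the ring should release energy, and that the two rings side by side in the product should give some of it back.

Any figure needs its convention: the setting, unless another is named: electronic energy, ωB97M-V/def2-TZVP//B3LYP-D3(BJ)/def2-SVP, the gas phase, with a barrier measured from the separated molecules. For the climb to the saddle point, the calculation arrives at a barrier of 17.0 kcal/mol in electronic energy above the separated molecules at ωB97M-V/def2-TZVP//B3LYP-D3(BJ)/def2-SVP in the gas phase. The blind forecast of 25.0 kcal/mol for the barrier in electronic energy above the separated molecules at ωB97M-V/def2-TZVP//B3LYP-D3(BJ)/def2-SVP in the gas phase was 8.0 kcal/mol too high.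

That is one number for one saddle point. The same geometries can be priced at other levels. With the saddle point and the minima on both sides kept as optimised at B3LYP-D3(BJ)/def2-SVP, the barrier in electronic energy above the separated molecules in the gas phase comes to 10.6 kcal/mol at B3LYP-D3(BJ)/def2-SVP, 17.5 kcal/mol at B3LYP/6-31G(d), 16.1 kcal/mol at ωB97X-D/6-311+G(d,p), 19.2 kcal/mol at ωB97X-D/def2-TZVP and 17.0 kcal/mol at ωB97M-V/def2-TZVP. Set against the geometry's own level, from B3LYP-D3(BJ)/def2-SVP to B3LYP/6-31G(d)//B3LYP-D3(BJ)/def2-SVP the barrier, counted from the separated molecules, rises by 6.9 kcal/mol; both barriers are in electronic energy in the gas phase. In the same way, from B3LYP-D3(BJ)/def2-SVP to ωB97X-D/6-311+G(d,p)//B3LYP-D3(BJ)/def2-SVP the barrier, counted from the separated molecules, rises by 5.5 kcal/mol; both barriers are in electronic energy in the gas phase. Likewise, from B3LYP-D3(BJ)/def2-SVP to ωB97X-D/def2-TZVP//B3LYP-D3(BJ)/def2-SVP the barrier, counted from the separated molecules, rises by 8.6 kcal/mol; both barriers are in electronic energy in the gas phase.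

The medium comes last. The barrier, counted from the separated molecules, rises by 1.8 kcal/mol on the way from the gas phase into a conductor-like polarizable continuum model of acetonitrile, at B3LYP-D3(BJ)/def2-SVP, in electronic energy. Next, the barrier, counted from the separated molecules, moves by 0.7 kcal/mol on the way from the gas phase into the SMD (solvation model based on density) continuum model of acetonitrile, at B3LYP-D3(BJ)/def2-SVP, in electronic energy: the two values count as about the same. Finally, the barrier, counted from the separated molecules, moves by 0.1 kcal/mol on the way from the gas phase into the SMD (solvation model based on density) continuum model of toluene, at B3LYP-D3(BJ)/def2-SVP, in electronic energy: the two values count as about the same.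

What remains is where the step leads. The path ends in a -62.2 kcal/mol reaction energy in electronic energy between the minima at the two ends of the path at ωB97M-V/def2-TZVP//B3LYP-D3(BJ)/def2-SVP in the gas phase. The calculation also records a -58.2 kcal/mol reaction energy in electronic energy between the minima at the two ends of the path at B3LYP-D3(BJ)/def2-SVP in the gas phase. The step closes with a -71.1 kcal/mol reaction energy in electronic energy between the separate, relaxed molecules of the two sides at ωB97M-V/def2-TZVP//B3LYP-D3(BJ)/def2-SVP in the gas phase. The blind forecast of -54.0 kcal/mol for the reaction energy in electronic energy between the separate, relaxed molecules of the two sides at ωB97M-V/def2-TZVP//B3LYP-D3(BJ)/def2-SVP in the gas phase was 17.1 kcal/mol too high.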